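Start with the groups that sit on and next to the reacting atoms, and keep the labels in front of you: `C[Si](C)(C)C[C:6]([CH:4]=[CH2:2])=[N+:9]=[N-:5]>>C[Si](C)(C)C[C:6]1=[CH:4][CH2:2][N:5]=[N:9]1`. The step drawn here, read from left to right, is a 1,5-electrocyclisation of a vinyldiazo compound to a 3H-pyrazole.

What do you see on the left? An open-chain molecule in which five atoms run from C2 through C4, C6 and N9 to N5. C2 is the methylene end of a vinyl group and carries two hydrogens, while C4 carries one. C6 has three neighbours: C4, N9 and the methylene of a trimethylsilylmethyl group, which links C6 to the silicon. At the other end of the chain stands the diazo unit, with a formal plus charge on N9 and a formal minus charge on N5.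

And on the right? A neutral five-membered ring made of C6, C4, C2, N5 and N9, with the trimethylsilylmethyl group as its one substituent, on C6. Which bond is new? C2-N5 forms, joining the two ends of the chain and closing the ring. Which bond is gone? None: every atom keeps its neighbours. C2-C4 drops to a single bond, C6-N9 drops to a single bond, and C4-C6 rises to a double bond. N9 and N5 carry no formal charge in the ring.

Electronic energies in the gas phase are used throughout; both levels are run on one set of geometries, from B3LYP-D3(BJ)/def2-SVP; each reaction energy is taken between the reactant and the product, each at its lowest located minimum. From B3LYP-D3(BJ)/def2-SVP to ωB97M-V/def2-TZVP this step's reaction energy goes from -10.8 kcal/mol to -18.3 kcal/mol: a shift of -7.5 kcal/mol. Within the class, over 97 counted steps, the median shift is -6.7 kcal/mol and eight of ten fall between -7.8 kcal/mol and -5.7 kcal/mol; this step, one of those counted, lies inside that span. With a further step of this class in hand, take 6.7 kcal/mol off the value at B3LYP-D3(BJ)/def2-SVP, and the result estimates that step's reaction energy at ωB97M-V/def2-TZVP, with a margin of 1.1 kcal/mol (how far that span reaches from its median); such a margin covers the move from one level to the other and says nothing of the error left at the second. Worked on this step, -10.8 kcal/mol less 6.7 kcal/mol makes -17.5 kcal/mol; at ωB97M-V/def2-TZVP the calculation gives -18.3 kcal/mol; the two values lie 0.8 kcal/mol apart, inside the margin.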